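Study notes on one step, drawn as `CC(C)/[CH:5]=[S+:4]/[O-:3].CS(=O)(=O)[C:8](C)=[CH2:7]>>CC(C)[C@@H:5]1[S:4][O:3][C@:8](C)(S(C)(=O)=O)[CH2:7]1`.

The forecaster reasoned that the sulfur-oxygen unit would pull electron density toward itself and leave C5 as the soft donor end. As drawn, from left to right, this step is a 1,3-dipolar cycloaddition of a sulfine (a thiocarbonyl oxide) to an alkene. Partner A is `CC(C)/[CH:5]=[S+:4]/[O-:3]`, which bears O3, S4 and C5, and partner B is `[CH2:7]=[C:8](C)S(C)(=O)=O`, which bears C7 and C8. Reading the drawing: C5 carries the isopropyl group and one hydrogen, C7 is a bare methylene end, and C8 carries a methyl and the methylsulfonyl group. C5-C7 and O3-C8 are the new bonds, and they close a ring of five atoms: C5, S4, O3, C8 and C7. C5-S4 drops to a single bond, and C7-C8 drops to a single bond.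

The forecaster reasoned that the sulfonyl group would make partner B electron-poor and C7 its more electrophilic position. It expected C5-C7 to be the leading bond, at the open end of partner B. O3-C8 should lag because it would have to form at the substituted carbon. The oxygen of partner A should also be a weaker nucleophile. The forecaster judged partner A to be moderately activated and partner B to be conjugated and electron-poor. It expected the isopropyl group on C5 and the new quaternary centre at C8 to add to the barrier. It expected O3-C8 to be noticeably longer than C5-C7 at the transition state. It also expected that transition state to be central.

Now the calculation. The path runs in one stage. The optimised structure at the top of that path has C5-C7 at 2.13 Å at the transition state. The forecast of 2.20 Å for C5-C7 came out 0.07 Å too long, which counts as a hit. Across the ring sits O3-C8 at 2.25 Å. For the oxygen end, the forecast of 2.55 Å for O3-C8 came out 0.30 Å too long. For scale, the finished ring has C5-C7 at 1.54 Å at the product end of the path and O3-C8 at 1.41 Å.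

Bond orders come next. The bond orders are of Wiberg's kind, in the IAO basis and the charges are IAO charges, at B3LYP-D3(BJ)/def2-SVP. The two new bonds have a bond order of 0.43 for C5-C7 at the transition state and a bond order of 0.26 for O3-C8. On the other side of the ledger stand a bond order of 1.31 for C5-S4, a bond order of 1.50 for C7-C8 and a bond order of 1.15 for S4-O3. As progress, C5-C7 stands at 42% of its change in bond order, and O3-C8 stands at 26% of its change in bond order. The two forming bonds have made 34% of their change in bond order on average, and the calculation has a synchronicity of 0.76 at the transition state. The blind forecast that the transition state would be central does not hold: the transition state is early.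

Charges go atom by atom, each reactant value beside its value at the transition state. The carbon end of partner A has -0.36 e on C5 at the reactant end of the path against -0.26 e on C5 at the transition state. Its oxygen end has -0.81 e on O3 at the reactant end of the path against -0.74 e on O3 at the transition state. The methylene end of partner B has -0.28 e on C7 at the reactant end of the path against -0.29 e on C7 at the transition state. Its substituted end has -0.17 e on C8 at the reactant end of the path against -0.13 e on C8 at the transition state. Between the molecules, partner A has taken up 0.03 e of charge at the transition state, and partner B has given up 0.03 e of charge at the transition state.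

Then the frontier orbitals of the separate molecules. Partner A has the HOMO of partner A at -6.6 eV at B3LYP-D3(BJ)/def2-SVP and the LUMO of partner A at -1.9 eV at B3LYP-D3(BJ)/def2-SVP. Partner B has the HOMO of partner B at -7.7 eV at B3LYP-D3(BJ)/def2-SVP and the LUMO of partner B at -1.0 eV at B3LYP-D3(BJ)/def2-SVP. The gap from the HOMO of partner A to the LUMO of partner B at B3LYP-D3(BJ)/def2-SVP, 5.7 eV, and the gap from the HOMO of partner B to the LUMO of partner A at B3LYP-D3(BJ)/def2-SVP, 5.8 eV, are about the same.

Energies close these notes. What follows is enthalpy at ωB97M-V/def2-TZVP on geometries from B3LYP-D3(BJ)/def2-SVP in the gas phase wherever nothing else is named, with each barrier counted from the complex of the two partners. Partner A needs 15.2 kcal/mol of electronic energy to distort partner A into its transition-state shape at B3LYP-D3(BJ)/def2-SVP in the gas phase. Partner B needs 10.5 kcal/mol of electronic energy to distort partner B into its transition-state shape at B3LYP-D3(BJ)/def2-SVP in the gas phase. Opposite these costs stands an electronic interaction energy of -24.4 kcal/mol between the two distorted partners at the transition state at B3LYP-D3(BJ)/def2-SVP in the gas phase. The step as a whole comes with a reaction energy in enthalpy between the minima at the two ends of the path at ωB97M-V/def2-TZVP//B3LYP-D3(BJ)/def2-SVP in the gas phase that comes to -27.9 kcal/mol. The height of the step comes out as a 19.9 kcal/mol barrier in enthalpy above the complex of the two partners at ωB97M-V/def2-TZVP//B3LYP-D3(BJ)/def2-SVP in the gas phase. The blind forecast of 19.0 kcal/mol for the barrier in enthalpy above the complex of the two partners at ωB97M-V/def2-TZVP//B3LYP-D3(BJ)/def2-SVP in the gas phase came out 0.9 kcal/mol too low, which counts as a hit.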